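`C[C:5](=[O:3])[C@H:6](c1ccncc1)[SiH3:9]>>C/[C:5]([O:3][SiH3:9])=[CH:6]/c1ccncc1`

`C[C:5](=[O:3])[C@@H:6](c1cccnc1)[SiH3:9]>>C/[C:5]([O:3][SiH3:9])=[CH:6]/c1cccnc1`

Taken from left to right as drawn, the one reaction is a 1,3-shift of a silyl group from carbon to oxygen and so is the other.

The single change between the two reactions lies in the ring: the 4-pyridyl member carries a 4-pyridyl group where the 3-pyridyl member carries a 3-pyridyl group. The account of the reacting atoms is the same for both. On the left-hand side of each stands a ketone: C5 bears a methyl group and a double bond to O3, and it is joined to C6, which bears a hydrogen, the pyridyl group and the silyl group through Si9. On the right-hand side of each, Si9 is bonded to O3, and C5 bears the methyl group, O3 and a double bond to C6, which bears a hydrogen and the pyridyl group. The Si9-O3 bond forms and the Si9-C6 bond breaks. C5-O3 drops to a single bond, and C6-C5 rises to a double bond. On both sides the pyridyl group sits directly on C6, an atom whose bonds change, and it is joined there through a ring carbon. In the 4-pyridyl member the ring nitrogen stands opposite that carbon; in the 3-pyridyl member one ring carbon separates the two.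

What is compared throughout is the electronic reaction energy in the gas phase; lower means further towards the negative; at 1.0 kcal/mol or less apart, two reaction energies are too close to call; structures are not part of the comparison: reactants and products are those optimised at B3LYP-D3(BJ)/def2-SVP for both levels; one definition serves both members: right-hand side less left-hand side, taken between the reactant and the product, each at its lowest located minimum.

At B3LYP/def2-SVP the 4-pyridyl member shows a reaction energy of -10.5 kcal/mol, the 3-pyridyl member one of -11.9 kcal/mol; the 3-pyridyl member's reaction energy is the lower of the two, by 1.4 kcal/mol.

The 4-pyridyl member has a reaction energy of -9.1 kcal/mol at B3LYP-D3(BJ)/def2-SVP, the 3-pyridyl member one of -9.7 kcal/mol; neither is named as the lower, since 0.6 kcal/mol is too close to call.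

The difference, the 3-pyridyl member's reaction energy less the 4-pyridyl member's, is what a formal exchange would cost or give: the 3-pyridyl member's reaction forwards together with the 4-pyridyl member's backwards.

Between B3LYP/def2-SVP and B3LYP-D3(BJ)/def2-SVP the shifts in reaction energy are +1.4 kcal/mol for the 4-pyridyl member, +2.2 kcal/mol for the 3-pyridyl member; with its sign, the difference is -1.4 kcal/mol before and -0.6 kcal/mol after the change, 0.8 kcal/mol apart.

Within the class (196 counted pairs from 185 reactions), signs aside, the median is 1.4 kcal/mol for a reaction energy's shift and 0.6 kcal/mol for a difference's change, and 1.4 kcal/mol bounds the change in eight pairs out of ten; of 156 pairs with a lower member at B3LYP/def2-SVP, that member is still the lower at B3LYP-D3(BJ)/def2-SVP in 135, the other one in none, and the call is too close in 21; this pair is part of that count.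

If the pair is a new one of this class, carry the difference at B3LYP/def2-SVP over unchanged; eight times out of ten the difference at B3LYP-D3(BJ)/def2-SVP lies within 1.4 kcal/mol of that; of the 156 ranked pairs the ranking survives in 135; for a single reaction energy the median shift is 1.4 kcal/mol, two times the difference's 0.6 kcal/mol or more; the accuracy of either level is not what these counts test.

Carried over unchanged, this pair's difference would be off by 0.8 kcal/mol, within the 1.4 kcal/mol allowed; the 3-pyridyl member lies lower at B3LYP/def2-SVP, while at B3LYP-D3(BJ)/def2-SVP no lower member can be named.

How often such an estimate holds was counted on some computed cases of the class; for further cases it may hold less often.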